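`C/[N:9]=[N+:1](\C)[N-:2]C(=O)CC#N.Cl[C:4]#[CH:6]>>C[N:9]1[N:1](C)[N:2](C(=O)CC#N)[C:4](Cl)=[CH:6]1`

`C/[N:9]=[N+:1](\C)[N-:2]C(=O)C(F)F.Cl[C:4]#[CH:6]>>C[N:9]1[N:1](C)[N:2](C(=O)C(F)F)[C:4](Cl)=[CH:6]1`

One class holds both reactions shown: taken from left to right as drawn, either one is a 1,3-dipolar cycloaddition of an azimine to an alkyne.

The single change between the two structures is one group: a cyanomethyl group in the cyanomethyl member, a difluoromethyl group in the difluoromethyl member. On the left-hand side of each reaction stand two molecules. One is an open-chain azimine with the three-nitrogen chain N9, N1, N2: N9 carries a methyl group and a double bond to N1, N1 carries a methyl group and the formal positive charge, and N2 carries the formal negative charge and an acyl group. The other molecule is chloroacetylene, whose triple bond joins C4, bearing chlorine, to C6, bearing hydrogen. On the right-hand side of each reaction stands one molecule, a five-membered ring of N9, N1, N2, C4 and C6 with no formal charges. Two bonds are new there: N9-C6 and N2-C4. No bond of the left-hand side is gone; N9-N1 drops to a single bond, and C6-C4 is a double bond on the right-hand side. The changed group is bonded to the carbonyl carbon of the acyl group on both sides of each reaction. That carbonyl carbon stands on N2; the changed group sits two bonds from N2 and on none of the atoms whose bonds change.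

Reaction energies are ranked with their signs, the more negative being the lower, and not ranked at 1.0 kcal/mol or less apart; neither kind of energy has structures of its own: structures and harmonic frequencies are those of B3LYP-D3(BJ)/def2-SVP; both reaction energies are defined alike: the difference between the separate, relaxed molecules of the two sides, with the left-hand side subtracted; what is compared throughout is the reaction energy at B3LYP-D3(BJ)/def2-SVP in the gas phase; the conditions behind a free energy are an ideal gas at 1 atm for each molecule, and 298.15 K; two molecules end as one in both reactions: translation and rotation are given up for vibration, a loss of entropy that the free energy counts and the electronic energy does not. In electronic energy the reaction energy of the cyanomethyl member is -63.4 kcal/mol and that of the difluoromethyl member -66.2 kcal/mol, so that the difluoromethyl member lies 2.8 kcal/mol lower. For the reaction energy in free energy the calculation returns -47.7 kcal/mol for the cyanomethyl member and -49.5 kcal/mol for the difluoromethyl member: the difluoromethyl member is lower in reaction energy by 1.8 kcal/mol. The difference, the difluoromethyl member's reaction energy less the cyanomethyl member's, is itself a reaction energy: that of a formal exchange, the difluoromethyl member's reaction run forwards and the cyanomethyl member's run backwards. From electronic energy to free energy, +15.7 kcal/mol is the shift of the cyanomethyl member's reaction energy and +16.7 kcal/mol that of the difluoromethyl member's; the difference was -2.8 kcal/mol and becomes -1.8 kcal/mol: a change of 1.0 kcal/mol. For this class the count runs over 570 pairs, which draw on 377 reactions: a pair's difference changes by a median of 0.7 kcal/mol, against 17.1 kcal/mol for a reaction energy alone, both as sizes; in eight pairs out of ten the change is 1.3 kcal/mol or less; for the 447 pairs that can be ranked in electronic energy, the ranking in free energy is the same in 418, reversed in 1 and too close to call in 28; that count includes this pair. In the case of one more pair from this class, take the difference in free energy to be its value in electronic energy: within 1.3 kcal/mol of that value eight times out of ten; the ranking is kept in 418 of 447 ranked pairs; single reaction energies are shifted at least twice as much, 17.1 kcal/mol against 0.7 kcal/mol in the median; the counts compare one setting with the other and give no verdict on the harmonic treatment. Carried over unchanged, this pair's difference would be off by 1.0 kcal/mol, within the 1.3 kcal/mol allowed; and the difluoromethyl member keeps the lower reaction energy from electronic energy to free energy.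

How often such an estimate holds was counted on some computed cases of the class; for further cases it may hold less often.

With the geometries unchanged, a better level, ωB97M-V/def2-TZVP, gives electronic reaction energies of -62.6 kcal/mol for the cyanomethyl member and -63.7 kcal/mol for the difluoromethyl member. In free energy, by the same corrections as above, they become -46.9 kcal/mol for the cyanomethyl member and -47.0 kcal/mol for the difluoromethyl member, so there the two reaction energies are too close to rank.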